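Which bonds have to be made and broken in `[H]/[N:3]=[CH:7]/N.N[CH2:6][CH2:1]N>>N[CH2:7][NH2:3].N/[CH:6]=[CH:1]/N`, how far apart do the barriers of this step lie in two kinds of calculation, and what is to be allowed for on a next step of its class? What changes in this step is this: a carbon-hydrogen bond forms, a hydrogen-nitrogen bond forms, two carbon-hydrogen bonds break, a carbon-carbon single bond becomes a double bond and a carbon-nitrogen double bond becomes a single bond; the class of this step holds steps that start from two molecules, taken from a public data set and computed anew, that share one pattern of such changes with it. For the class it counts which bonds change and which of them share an atom, nothing else in the molecules; no member has more than 9 non-hydrogen atoms. C7-H1 and N3-H6 have to be made, and H1-C1 and H6-C6 have to be broken. C6-C1 rises to a double bond and C7-N3 drops to a single bond. The molecule that takes up the two hydrogens is formamidine, in which C7 bears one hydrogen and an amino group and is doubly bonded to N3, and N3 bears one hydrogen. The molecule that gives them up is ethylenediamine, a saturated chain of two carbons in which C6 and C1 each bear an amino group and two hydrogens; H6 is one of the pair on C6 and H1 one of the pair on C1. H1 passes from C1 to C7 and H6 from C6 to N3. At the saddle point the reacting atoms form a ring of six atoms: C7, H1, C1, C6, H6 and N3. The products are methanediamine, in which C7 now bears two hydrogens and N3 has become an amino group carrying the former H6, and diaminoethene, in which C6 and C1 each bear one hydrogen and one amino group, drawn trans across the new double bond. Geometries from B3LYP-D3(BJ)/def2-SVP; on them electronic energies in the gas phase, barriers from the separated molecules. From M06-2X/def2-TZVP to ωB97M-V/def2-TZVP this step's barrier goes from 57.8 kcal/mol to 58.3 kcal/mol: by +0.5 kcal/mol. Of its class 54 steps are computed alike: for them that move has a median of +1.1 kcal/mol, and eight of ten lie between +0.3 kcal/mol and +1.8 kcal/mol: this step lies inside that span. The barrier at ωB97M-V/def2-TZVP of a next step computed alike is estimated by its barrier at M06-2X/def2-TZVP with the class's median added, give or take 0.8 kcal/mol: eight of ten or more of the counted steps lay inside. With nothing added this step's barriers at M06-2X/def2-TZVP and at ωB97M-V/def2-TZVP lie 0.5 kcal/mol apart; the class's median added gives a sum of 58.9 kcal/mol, 0.6 kcal/mol away: within the allowance; for this one step adding the median widens the miss. This step is itself among the 54 steps counted.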